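`CC(C)(C)[C@H]1C[C@H:6]2[N:1]=[N:2][C@@H:5]1[CH:3]=[N:4]2>>CC(C)(C)[C@H]1C[CH:6]=[N:4][CH:3]=[CH:5]1.[N:2]#[N:1]`

`CC(=O)O[C@H]1C[C@H:6]2[N:1]=[N:2][C@@H:5]1[CH:3]=[N:4]2>>CC(=O)O[C@H]1C[CH:6]=[N:4][CH:3]=[CH:5]1.[N:2]#[N:1]`

The two reactions drawn here belong to one class: read from left to right, each is a retro-Diels-Alder loss of dinitrogen from the bridged adduct of an azine and an alkene or allene.

Both reactions start from the same bicyclic skeleton. The bridgehead atoms C5 and C6 are linked by three bridges of two atoms each: N2 and N1 joined by a double bond, C3 and N4 joined by a double bond, and a saturated pair of carbons, a methine carbon bonded to C5 and a methylene carbon bonded to C6. Any two bridges make up a six-membered ring. In the tert-butyl member and the acetoxy member alike, C5-N2 breaks and N1-C6 breaks, and no new bond forms between atoms that were apart. N2-N1 rises to a triple bond. C5-C3 rises to a double bond, C6-N4 rises to a double bond, and N4-C3 drops to a single bond. The one group that is changed sits on the methine carbon: a tert-butyl group, attached through its quaternary carbon, in the tert-butyl member, and an acetoxy group, attached through an oxygen, in the acetoxy member. That carbon is next to C5, an atom that gains no new neighbour but loses N2. Besides dinitrogen, each reaction gives a monocyclic six-membered ring with N4 as its one nitrogen, and the changed group stays on the ring.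

The numbers compared are electronic energies in the gas phase; one set of geometries, from B3LYP-D3(BJ)/def2-SVP, serves both levels; both members' barriers are counted from the reactant at its lowest located minimum; no lower barrier is named where the two lie within 1.0 kcal/mol.

At B3LYP-D3(BJ)/def2-SVP, the tert-butyl member has a barrier of 9.3 kcal/mol and the acetoxy member one of 6.9 kcal/mol: the two lie 2.4 kcal/mol apart, and the acetoxy member has the lower barrier.

At ωB97M-V/def2-TZVP the calculation gives 12.9 kcal/mol for the tert-butyl member and 10.3 kcal/mol for the acetoxy member: the acetoxy member has the lower barrier, by 2.6 kcal/mol.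

Going from B3LYP-D3(BJ)/def2-SVP to ωB97M-V/def2-TZVP, the barrier of the tert-butyl member moves by +3.6 kcal/mol, that of the acetoxy member by +3.4 kcal/mol; with its sign, as the acetoxy member's barrier less the tert-butyl member's, the gap reads -2.4 kcal/mol and then -2.6 kcal/mol: a move of 0.2 kcal/mol.

With 416 pairs of 385 reactions of this class counted, the same change of level moves a barrier by 3.4 kcal/mol in the median and a pair's gap by 0.2 kcal/mol, sizes without sign; eight of ten gaps move by 0.4 kcal/mol or less; of the 71 pairs with a called gap at B3LYP-D3(BJ)/def2-SVP the order is the same at ωB97M-V/def2-TZVP for 56, the other way round for none and too close to call for 15; the class's count takes in this pair too.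

When a further pair of the class is taken up, the gap at ωB97M-V/def2-TZVP is usually found within 0.4 kcal/mol of the gap at B3LYP-D3(BJ)/def2-SVP; a single barrier is another matter: its median move, 3.4 kcal/mol, is at least twice the gap's, 0.2 kcal/mol; these numbers leave aside how near either level comes to the truth.

With 0.2 kcal/mol, the move of this pair's gap lies within the allowance of 0.4 kcal/mol; the acetoxy member has the lower barrier at B3LYP-D3(BJ)/def2-SVP and at ωB97M-V/def2-TZVP alike: the order holds.

How often such an estimate holds was counted on some computed cases of the class; for further cases it may hold less often.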